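`C[C:1](C)=[S+:8][O-:2].COC(=O)OC[C:4]#[CH:9]`

I read this one as I read any route proposal: the drawing before the numbers. C1 carries two methyl groups and a double bond to S8. S8 has a formal positive charge and also holds O2, which has a formal negative charge, so C1 and O2 stand at the two ends of a three-atom unit with S8 in the middle. The other partner is a terminal alkyne. C9 bears only a hydrogen, while C4 bears a methylene group, and the oxygen on that methylene leads on to a methyl carbonate.

The step as drawn is `C[C:1](C)=[S+:8][O-:2].COC(=O)OC[C:4]#[CH:9]>>COC(=O)OC[C:4]1=[CH:9][O:2][S:8][C:1]1(C)C`.

The step drawn here, read from left to right, is a 1,3-dipolar cycloaddition of a sulfine (a thiocarbonyl oxide) to an alkyne.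

The drawing settles the pairing: C1 meets C4, the alkyne carbon with the substituent, and O2 meets C9, the carbon with the hydrogen. Two bonds form, C1-C4 and O2-C9, and the drawn product has a ring of five atoms. The new C1-C4 bond joins two carbons that both carry substituents, and C1 has no hydrogen on either side of the arrow. In the drawn ring, C1-S8 drops to a single bond, the triple bond C4-C9 is written double, and the formal charges on S8 and O2 are gone.

The atoms to watch along the path are C1 and C4 on one side, O2 and C9 on the other. From here on, what follows is electronic energy at B3LYP-D3(BJ)/def2-SVP in the gas phase, with each barrier counted from the complex of the two partners, wherever nothing else is named. The bond orders are of Wiberg's kind, in the IAO basis.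

Take C1-C4 and O2-C9. 2% of the way along the stretch of the path in which the bonds change, the electronic energy at B3LYP-D3(BJ)/def2-SVP in the gas phase lies 14.3 kcal/mol above the complex of the two partners; C1-C4 measures 2.72 Å (bond order 0.05), O2-C9 measures 2.40 Å (0.08).

Where does the transition state lie? The transition state is reached at 38% of the stretch of the path in which the bonds change.

How high does it stand? The calculation finds a 23.6 kcal/mol barrier at B3LYP-D3(BJ)/def2-SVP in the gas phase, in electronic energy, above the complex of the two partners. Beside it stands a 30.3 kcal/mol barrier at ωB97M-V/def2-TZVP//B3LYP-D3(BJ)/def2-SVP in the gas phase, in electronic energy, above the complex of the two partners.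

How far have the two forming bonds come at that point? The two forming bonds have made 31% of their change in bond order at the transition state, on average: by that measure (under 40% early, over 60% late) it is early; where it lies on the way, in per cent of the stretch, is another measure.

Along the path the bonds change in one stage.

On the other side of the transition state, the atoms to watch stay C1, C4, O2 and C9. 97% of the way along the stretch of the path in which the bonds change, the electronic energy at B3LYP-D3(BJ)/def2-SVP in the gas phase lies 30.3 kcal/mol below the complex of the two partners; C1-C4 measures 1.68 Å (bond order 0.91), O2-C9 measures 1.40 Å (1.04).

The point at 97% of that stretch is not the path's end: its energy stands 19.0 kcal/mol above the minimum at the product end of the path. For the whole step, the calculation gives a reaction energy of -49.3 kcal/mol at B3LYP-D3(BJ)/def2-SVP in the gas phase, in electronic energy, between the minima at the two ends of the path. The def2-SVP basis is too small for the bonds of oxidised sulfur. B3LYP-D3(BJ)/def2-SVP puts this step's reaction energy too low: on the same geometries ωB97M-V/def2-TZVP gives -41.0 kcal/mol.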